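Groups on the reacting atoms, straight off the drawing: `CC(=O)/[CH:5]=[N+:9](/C)[O-:3].CC(=O)O[CH:7]=[CH2:1]>>CC(=O)O[C@H:7]1[C@H:5](C(C)=O)[N:9](C)[O:3][CH2:1]1`. The step drawn here, read from left to right, is a 1,3-dipolar cycloaddition of a nitrone to an alkene. In the nitrone, O3 carries the formal negative charge, while N9 carries the formal positive charge and a methyl group and is double-bonded to C5. C5 carries one hydrogen and an acetyl group, attached through its ketone carbon. The alkene is vinyl acetate: C7 carries one hydrogen and the acetoxy group, attached through its ester oxygen, and C1 is the methylene end. Two bonds form: C5-C7 joins the acetyl-bearing carbon to the acetoxy-bearing carbon, and O3-C1 joins the nitrone oxygen to the methylene end. C5-N9 drops to a single bond, and C7-C1 drops to a single bond. The product has a new five-membered ring, carries no formal charges, and has stereocentres at C5 and C7, which bear the acetyl and acetoxy groups. The saddle point here is endo, with acetoxy as the reference group, and s-cis: the acetyl oxygen lies on the same side of its bond to C5 as the double bond C5-N9. One level throughout, B3LYP-D3(BJ)/def2-SVP, gas phase, geometries and harmonic frequencies included; in this class two molecules meet at the saddle point; each barrier is taken from the separated molecules. A barrier with zero-point energy is the electronic barrier plus the change in the energy that vibrations retain at absolute zero. For this step the calculation gives 11.5 kcal/mol in electronic energy and 12.7 kcal/mol with zero-point energy: its correction is +1.2 kcal/mol. In the 319 steps counted for this class the median correction is +1.6 kcal/mol, four in five from +1.2 kcal/mol to +1.9 kcal/mol; this step's correction lies at the lower end of that range. An estimate for a further step of the class: its electronic barrier and 1.6 kcal/mol on top, give or take 0.4 kcal/mol; at least four counted steps in five bear that out. Applied here the rule yields 13.1 kcal/mol, the calculation 12.7 kcal/mol; that leaves 0.4 kcal/mol, which is inside the margin.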